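What could be seen before any number existed? The forecaster had the drawn structures, the list of bonds that change, and the question; it had no energy, no length and no bond order. The reaction is `C=CC[N+:6](=[CH2:3])[O-:2].COC[CH:9]=[CH2:5]>>C=CC[N:6]1[CH2:3][C@@H:9](COC)[CH2:5][O:2]1`, and partner A is `C=CC[N+:6](=[CH2:3])[O-:2]`, which bears O2, C3 and N6, and partner B is `[CH2:5]=[CH:9]COC`, which bears C5 and C9. Read off the drawing, C3 is a methylene carbon attached to N6, and O2 carries the formal negative charge beside the positive N6. In the other molecule C5 is the methylene end of the alkene, and C9 bears the methoxymethyl group. C3-C9 forms and O2-C5 forms, so a five-membered ring with one nitrogen and one oxygen closes in the product.

From this the forecaster reasoned toward four things. It thought that the carbon-carbon bond, which ends on the substituted alkene carbon, should be the longer and less developed of the two at the saddle point. The carbon-oxygen bond was expected to be further developed, since the forecaster reasoned that it is made at the open end of the alkene and is the shorter bond in the product. The forecaster saw no strong electronic push or pull on either molecule, and it reasoned that the frontier gap would therefore give no special help to the barrier. It also assumed that the barrier would include a cost for bringing the two molecules into place. On the position of the saddle point, the forecaster argued that the energy released should move it ahead of the midpoint, but it judged that the bonds would still be developed enough to call the transition state central.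

What has to be known first is the geometry. The reacting atoms form a ring of five at an exo saddle point, and the optimised structure has a C3-C9 distance of 2.16 Å at the transition state. On this bond, the forecast of 2.25 Å for C3-C9 is 0.09 Å longer than the calculated value and counts as a hit. The second distance to ask for belongs to the oxygen end, where the same structure shows an O2-C5 distance of 2.13 Å. The forecast of 2.05 Å for O2-C5 is 0.08 Å shorter than the calculated value and counts as a hit.

Lengths alone do not say how far a bond has come, and a measure is needed: by bond order is meant the Wiberg bond order in the IAO basis, by charge the IAO charge, at B3LYP-D3(BJ)/def2-SVP. On that measure C3-C9 has made 40% of its change in bond order at the transition state, and O2-C5 has made 36% of its change in bond order. How do the two compare? C3-C9 and O2-C5 are about equally far along at the transition state. For the pair as a whole, on average the two forming bonds stand at 38% of their change in bond order at the transition state. Where along the path does that put the saddle point? The blind forecast that the transition state would be central does not hold: this is an early transition state.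

There remains the height of the climb, and here a convention must be fixed before anything is quoted: what follows is free energy (low modes after Grimme, 1 atm) at PBE0-D3(BJ)/def2-TZVP on geometries from B3LYP-D3(BJ)/def2-SVP in the gas phase wherever nothing else is named, with each barrier counted from the complex of the two partners. Does the choice of functional matter for this number? It can be checked, for the barrier in free energy (low modes after Grimme, 1 atm) above the complex of the two partners in the gas phase, always with the saddle point and the minima on both sides as optimised at B3LYP-D3(BJ)/def2-SVP, comes to 17.8 kcal/mol at B3LYP-D3(BJ)/def2-SVP, 19.1 kcal/mol at B3LYP-D3(BJ)/def2-TZVP, 18.1 kcal/mol at M06-2X/6-31G(d), 19.4 kcal/mol at ωB97X-D/def2-SVP and 16.4 kcal/mol at PBE0-D3(BJ)/def2-TZVP. As to the height, the blind forecast of 24.0 kcal/mol for the barrier in free energy (low modes after Grimme, 1 atm) above the complex of the two partners at PBE0-D3(BJ)/def2-TZVP//B3LYP-D3(BJ)/def2-SVP in the gas phase lies 7.6 kcal/mol over the calculated value.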